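Take the step as drawn, and look at what sits on and next to the reacting atoms: `C[c:3]1[cH:9][cH:6]c(=O)o[cH:5]1.FC(F)[C:1]#[CH:4]>>C[C:3]1=[CH:9][C@H:6]2C(=O)O[C@@H:5]1[CH:4]=[C:1]2C(F)F`. The step drawn here, read from left to right, is a Diels-Alder reaction of a 2-pyrone with an alkyne. In the pyrone, a six-membered ring, C5 carries one hydrogen and is bonded to the ring oxygen and to C3, and C3 bears a methyl group. C6 also carries one hydrogen, and its neighbours are C9 and the carbonyl carbon. What about the alkyne? Its C1 bears a difluoromethyl group, and C4 is the terminal carbon with its hydrogen. Which end meets which ring carbon? You read that off the product: C6-C1 forms, joining the carbon beside the carbonyl group to the carbon with the difluoromethyl group, and C5-C4 forms, joining the carbon beside the ring oxygen to the terminal carbon. With the pyrone drawn in alternating bonds, C6-C9 and C3-C5 each drop to a single bond, while C9-C3 rises to a double bond. C1-C4, a triple bond in the alkyne, is a double bond in the product. There, a ring of six carbons runs through C3, C9, C6, C1, C4 and C5, and the carbonyl carbon and the ring oxygen bridge C6 and C5. A barrier is counted from the separated molecules; barriers are told in electronic energy, at B3LYP-D3(BJ)/def2-SVP; no structure was relaxed in a solvent model: each such model acts on the gas-phase geometries as they are. For this step a barrier of 15.5 kcal/mol in the gas phase stands beside one of 16.7 kcal/mol in a conductor-like polarizable continuum model of acetonitrile, a shift of +1.2 kcal/mol with the change of medium. Across the 389 steps counted in this class, the shift of the barrier has +1.3 kcal/mol as its median and +0.4 kcal/mol to +2.2 kcal/mol as the span of eight in ten; this step belongs to those counted and lies within that span. Should a further step of the class come up, to get the barrier in the conductor-like model of acetonitrile, add 1.3 kcal/mol to the one in the gas phase; the margin that goes with the estimate is 0.9 kcal/mol (so far does the span reach from its median); that margin is on the change of medium alone; the margin of this class is larger than half of its median shift (0.9 kcal/mol against 1.3 kcal/mol): in eight of ten counted steps the barrier shifts the same way, by +0.4 kcal/mol at one end and +2.2 kcal/mol at the other. On the present step 15.5 kcal/mol plus 1.3 kcal/mol comes out at 16.8 kcal/mol, while the conductor-like model of acetonitrile gives 16.7 kcal/mol, so that 0.1 kcal/mol lies between the two, inside the margin; without the 1.3 kcal/mol of the rule the gap is 1.2 kcal/mol.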